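`C[C:9](=[CH2:5])[N-:7][N+:8]#[C:3]c1cccc(F)c1>>C[C:9]1=[N:7][N:8]=[C:3](c2cccc(F)c2)[CH2:5]1`

`COc1ccccc1[C:3]#[N+:8][N-:7][C:9](C)=[CH2:5]>>COc1ccccc1[C:3]1=[N:8][N:7]=[C:9](C)[CH2:5]1`

Taken from left to right as drawn, each of the two reactions is a 1,5-electrocyclisation of an N-vinyl nitrile imine.

The 3-fluorophenyl member and the 2-methoxyphenyl member share one five-atom chain on the left-hand side: the methylene carbon C5 is double-bonded to C9, which bears a methyl group and is bonded to N7; N7 is bonded to N8, and N8 is triple-bonded to C3, which carries the aryl group. N7 has a formal negative charge and N8 a formal positive charge. On the right-hand side of each member stands a neutral five-membered ring of C3, N8, N7, C9 and C5. The new bond is C3-C5, a single bond that closes this ring. The C9-C5 double bond drops to a single bond, and N7-C9 rises to a double bond. The C3-N8 triple bond is gone, a C3-N8 double bond stands in its place, and the two formal charges are gone as well. The one group changed is the aryl group, which sits on C3, an atom whose bonds change, on both sides. In the 3-fluorophenyl member it is a phenyl ring with fluorine at the meta position, and in the 2-methoxyphenyl member a phenyl ring with a methoxy group at the ortho position, each counted from the ring carbon attached to C3.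

The four reaction energies are electronic energies, computed at B3LYP-D3(BJ)/def2-SVP; lower means further towards the negative; at 1.0 kcal/mol or less apart, two reaction energies are too close to call; in the solvent model no structure is relaxed again: reactants and products stand as optimised in the gas phase; either member's reaction energy is a difference between the reactant and the product, each at its lowest located minimum: right-hand side less left-hand side.

In the gas phase the reaction energy of the 3-fluorophenyl member is -40.7 kcal/mol and that of the 2-methoxyphenyl member -39.4 kcal/mol: a difference of 1.3 kcal/mol, and the 3-fluorophenyl member lies lower.

The 3-fluorophenyl member has a reaction energy of -45.3 kcal/mol in a conductor-like polarizable continuum model of acetonitrile, the 2-methoxyphenyl member one of -43.0 kcal/mol, so that the 3-fluorophenyl member lies 2.3 kcal/mol lower.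

The difference, the 2-methoxyphenyl member's reaction energy less the 3-fluorophenyl member's, is itself a reaction energy: that of a formal exchange, the 2-methoxyphenyl member's reaction run forwards and the 3-fluorophenyl member's run backwards.

The shifts from the gas phase to the conductor-like model of acetonitrile are -4.6 kcal/mol (the 3-fluorophenyl member) and -3.6 kcal/mol (the 2-methoxyphenyl member); the difference reads +1.3 kcal/mol in the gas phase and +2.3 kcal/mol in the conductor-like model of acetonitrile and so changes by 1.0 kcal/mol.

Within the class (86 counted pairs from 59 reactions), this change of medium shifts a reaction energy by 3.5 kcal/mol and the difference within a pair by 0.5 kcal/mol, median sizes; in eight pairs out of ten the difference changes by at most 1.0 kcal/mol; a lower member can be named in the gas phase in 54 pairs: in the conductor-like model of acetonitrile the same member is lower in 44, the other in none, and the call is too close in 10; this pair was itself counted for the class.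

If a pair is a new one of this class, no correction is applied: the difference in the gas phase is taken over in the conductor-like model of acetonitrile, and eight times out of ten that misses by 1.0 kcal/mol or less; in 44 of the 54 ranked pairs the lower member stays the same; one reaction energy alone shifts by 3.5 kcal/mol in the median, at least double the 0.5 kcal/mol of a difference; agreement between the two settings is counted; the accuracy of the continuum model is a separate matter.

This pair's own difference changes by 1.0 kcal/mol between the two settings, within the rule's 1.0 kcal/mol; in the gas phase as in the conductor-like model of acetonitrile, the lower reaction energy belongs to the 3-fluorophenyl member.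

How often such an estimate holds was counted on some computed cases of the class; for further cases it may hold less often.

The gas-phase reaction energies are better taken from ωB97M-V/def2-TZVP, which on the same geometries gives -52.2 kcal/mol for the 3-fluorophenyl member and -50.1 kcal/mol for the 2-methoxyphenyl member.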